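`Fc1cc(F)cc([C:4]#[N+:8][N-:6][C:2](C2CC2)=[O:9])c1`

One bond has to be made, C4-O9, and none has to be broken: `Fc1cc(F)cc([C:4]#[N+:8][N-:6][C:2](C2CC2)=[O:9])c1>>Fc1cc(F)cc(-[c:4]2[o:9][c:2](C3CC3)[n:6][n:8]2)c1`. The step drawn here, read from left to right, is a ring closure of an N-acyl nitrile imine to a 1,3,4-oxadiazole.

Read the left side atom by atom. C4 carries the benzene ring with its two fluorine atoms and is joined by a triple bond to N8, which bears a positive formal charge. N8 is bonded to N6, which bears a negative formal charge. N6 is bonded to C2, and C2 holds the cyclopropyl group and a double bond to O9. The five atoms C4, N8, N6, C2 and O9 make an open chain, with C4 at one end and O9 at the other.

On the right side the two ends of that chain are bonded to each other, and the same five atoms make a five-membered ring. The benzene ring stays on C4 and the cyclopropyl group stays on C2. The formal charges are gone. In the drawing, C2-O9 drops to a single bond, N6-C2 rises to a double bond, and C4-N8 drops to a double bond.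

The calculation lets us follow this step from the reactant end. Charges are IAO charges and bond orders are Wiberg bond orders in the IAO basis. For this path, what follows is electronic energy at B3LYP-D3(BJ)/def2-SVP in the gas phase, with each barrier counted from the minimum at the reactant end of the path, wherever nothing else is named. The path runs in one stage.

The atoms to watch are C4 and O9, the two ends of the chain. How far apart do they stand on the path, and at what energy? Once 25% of the stretch of the path in which the bonds change lies behind, the electronic energy at B3LYP-D3(BJ)/def2-SVP in the gas phase has come to 5.9 kcal/mol above the minimum at the reactant end of the path; C4-O9 measures 2.35 Å (bond order 0.19).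

The saddle point between the two minima is the next thing to place. Where does the transition state lie? 30% of the stretch of the path in which the bonds change lies before the transition state. Judged by how far the bond change has come at the transition state, 16% (under 40% early, over 60% late), the transition state is early; the per cent of the stretch says where it lies on the way, which is another measure.

The height of that saddle point is still open. How high is the barrier? The calculation finds a barrier that comes to 6.0 kcal/mol in electronic energy above the minimum at the reactant end of the path at B3LYP-D3(BJ)/def2-SVP in the gas phase, and beside it stands a barrier that comes to 4.6 kcal/mol in electronic energy above the minimum at the reactant end of the path at ωB97M-V/def2-TZVP//B3LYP-D3(BJ)/def2-SVP in the gas phase.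

The new bond is C4-O9. Where on the path does its change reach the midpoint? C4-O9 has made half of its change by 63% of the stretch of the path in which the bonds change.

Stay with C4-O9. What do its length and the energy show beyond that midpoint? Once 77% of the stretch of the path in which the bonds change lies behind, the electronic energy at B3LYP-D3(BJ)/def2-SVP in the gas phase has come to 6.7 kcal/mol below the minimum at the reactant end of the path; C4-O9 measures 1.73 Å (bond order 0.74).

From the point at 77% of that stretch the energy has 25.9 kcal/mol yet to fall to the minimum at the product end of the path. The step has a reaction energy of -32.6 kcal/mol in electronic energy between the minima at the two ends of the path at B3LYP-D3(BJ)/def2-SVP in the gas phase. With the geometries unchanged, a better level, ωB97M-V/def2-TZVP, gives this step a reaction energy of -42.1 kcal/mol.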